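Start at the reactant end of the path, with the drawing in front of you: `CC1([S@H+:1][SiH2-:2])CC1>>CC1([S:1][SiH3:2])CC1`. On the left stands one small molecule with three atoms to watch. S1 carries a formal plus charge and three bonds: one to the ring carbon, one to Si2 and one to H1. Si2 carries a formal minus charge and, besides S1, holds two hydrogens of its own, which take no part in the change. The ring is a three-membered ring of carbons, and the ring carbon joined to S1 also bears a methyl group. That carbon has four bonds on both sides of the drawing: to the methyl carbon, to its two ring neighbours and to S1.

The step drawn here, read from left to right, is a shift of a hydrogen from sulfur to silicon in the Lewis adduct of a silylene with a single thiol molecule, the second half of the insertion into the S-H bond, computed in the gas phase.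

Now the right-hand side. H1 has moved from S1 to Si2. So Si2-H1 forms and S1-H1 breaks, and these are the two bonds drawn as changing. S1 and Si2 stay joined on both sides of the drawing, the ring and the methyl group are drawn alike, and the two formal charges are gone on the right. Si2 ends up with three hydrogens, and S1 with two neighbours, the ring carbon and Si2. That much the drawing tells me. It leaves open how high the pass is and where it lies.

Two ground rules for what comes: here the level is B3LYP-D3(BJ)/def2-SVP in the gas phase, energies are told in electronic energy and a barrier is measured from the minimum at the reactant end of the path, save where something else is named; charges are IAO charges and bond orders are Wiberg bond orders in the IAO basis.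

H1 is the atom to follow, and the two distances to read are those to S1 and to Si2. At 10% of the stretch of the path in which the bonds change, the electronic energy at B3LYP-D3(BJ)/def2-SVP in the gas phase is 11.0 kcal/mol above the minimum at the reactant end of the path, with Si2-H1 at 2.20 Å (bond order 0.09), S1-H1 at 1.37 Å (0.88).

Where does the transition state lie? The transition state is reached at 63% of the stretch of the path in which the bonds change. How high is that pass? The climb comes out as a 14.9 kcal/mol barrier at B3LYP-D3(BJ)/def2-SVP in the gas phase, in electronic energy, above the minimum at the reactant end of the path, set beside a 19.4 kcal/mol barrier at ωB97M-V/def2-TZVP//B3LYP-D3(BJ)/def2-SVP in the gas phase, in electronic energy, above the minimum at the reactant end of the path. Is this pass early or late? Early or late is judged here by the bond orders: on average the two forming and breaking bonds have come 61% of their way at the transition state (early under 40%, late over 60%), which makes it late; the place on the way, in per cent of the stretch, is a second measure. The path has a single stage.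

Now the same two bonds again, Si2-H1 and S1-H1, on the other side of the pass. At 94% of the stretch of the path in which the bonds change, the electronic energy at B3LYP-D3(BJ)/def2-SVP in the gas phase is 9.8 kcal/mol above the minimum at the reactant end of the path, with Si2-H1 at 1.51 Å (bond order 0.85), S1-H1 at 2.00 Å (0.12). The point at 94% of that stretch is not the path's end: its energy stands 54.1 kcal/mol above the minimum at the product end of the path. Over the whole step the calculation has a reaction energy of -44.3 kcal/mol at B3LYP-D3(BJ)/def2-SVP in the gas phase, in electronic energy, between the minima at the two ends of the path.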